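We start with what the forecaster could see: the structures, the bonds that change, the level and the medium. It saw no number of the calculation. Here is the step as drawn, `Oc1ccc(/[C:3]([CH:4]=[CH2:11])=[CH:9]/[CH:1]=[CH:10]\[CH3:8])cc1>>Oc1ccc([C:3](=[CH:4]/[CH3:11])/[CH:9]=[CH:1]\[CH:10]=[CH2:8])cc1`. As drawn, from left to right, this step is a [1,7]-sigmatropic hydrogen shift.

Let us read it off the board, slowly. The chain runs C8, C10, C1, C9, C3, C4, C11. C8 is the methyl end and carries H8, and C11 is the methylene end. C3 bears the phenol ring, with the hydroxyl group para to C3. In the reactant the double bonds of the chain are C10-C1, C9-C3 and C4-C11. H8-C11 forms and H8-C8 breaks. C8-C10, C1-C9 and C3-C4 each rise to a double bond, and C10-C1, C9-C3 and C4-C11 each drop to a single bond. We count three double bonds in the chain on the left and three on the right.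

Now we follow the forecaster's thinking. The forecaster reasoned that the three double bonds simply slide by one position. It expected the count of double bonds and their conjugation with the ring to stay, and it expected a step close to thermoneutral. The forecaster pictured a coiled conjugated transition state with H8 shared roughly equally between C8 and C11. The forecaster reasoned that the long chain could coil with ease, which would keep the barrier down. It reasoned that the aryl group on C3 would help delocalise the electrons a little and lower the barrier slightly. The forecaster judged the hydroxyl group too remote to matter much. The forecaster reasoned that C8 and C11 were both primary carbons, so neither end would hold H8 more tightly. That should place the transition state centrally between reactant and product. The two partial bonds to H8 should be stretched and close in length. The forecaster expected the product to be slightly favoured, and it reasoned that this would leave the breaking bond marginally the shorter. It guessed one figure for the barrier and one length for each of those two bonds.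

Now we turn to the calculation, with the energies. What follows is free energy (harmonic, 1 atm) at M06-2X/def2-TZVP on geometries from B3LYP-D3(BJ)/def2-SVP in the gas phase wherever nothing else is named, with each barrier counted from the reactant at its lowest located minimum. For the overall step we have a reaction energy in free energy (harmonic, 1 atm) between the separate, relaxed molecules of the two sides at M06-2X/def2-TZVP//B3LYP-D3(BJ)/def2-SVP in the gas phase that comes to 1.3 kcal/mol. The calculation gives a barrier of 25.9 kcal/mol in free energy (harmonic, 1 atm) above the reactant at its lowest located minimum at M06-2X/def2-TZVP//B3LYP-D3(BJ)/def2-SVP in the gas phase. The blind forecast of 26.0 kcal/mol for the barrier in free energy (harmonic, 1 atm) above the reactant at its lowest located minimum at M06-2X/def2-TZVP//B3LYP-D3(BJ)/def2-SVP in the gas phase came out 0.1 kcal/mol too high, which counts as a hit.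

On to the saddle point itself, which carries a single imaginary frequency of 1478i cm-1. For the breaking bond we start from H8-C8 at 1.11 Å at the reactant end of the path. Next comes H8-C8 at 1.37 Å at the transition state. The forecast of 1.42 Å for H8-C8 came out 0.05 Å too long, which counts as a hit. For the forming bond we look across to H8-C11 at 1.11 Å at the product end of the path. Against that stands H8-C11 at 1.37 Å at the transition state. The forecast of 1.46 Å for H8-C11 came out 0.09 Å too long, which counts as a hit.

How far have the bonds come? The charges are IAO charges and the bond orders are of Wiberg's kind, in the IAO basis, at B3LYP-D3(BJ)/def2-SVP. Charges on the three atoms in play come next. We begin with H8 with a charge of 0.14 e at the reactant end of the path, C8 with a charge of -0.39 e and C11 with a charge of -0.28 e. Then stand H8 with a charge of 0.15 e at the transition state, C8 with a charge of -0.33 e and C11 with a charge of -0.33 e. The two bonds at H8 show an H8-C8 bond order of 0.45 and an H8-C11 bond order of 0.46. Along the chain, three bonds show a C8-C10 bond order of 1.37, a C1-C9 bond order of 1.43 and a C3-C4 bond order of 1.40. The other three show a C10-C1 bond order of 1.44, a C9-C3 bond order of 1.36 and a C4-C11 bond order of 1.37. H8-C8 stands at 52% of its change in bond order, and H8-C11 stands at 49% of its change in bond order. The two forming and breaking bonds have made 50% of their change in bond order on average. Of the stretching of the two forming and breaking bonds in the imaginary mode, H8-C11 makes up 50%, and of the stretching of the two forming and breaking bonds in the imaginary mode, H8-C8 makes up 50%. Along the path the bonds change in one stage. The blind forecast that the transition state would be central holds: the saddle point is central.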